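On the left of `c1ccc(O[C@H:3]2[CH:8]=[CH:5][O:7]2)cc1>>c1ccc(O/[CH:3]=[CH:8]/[CH:5]=[O:7])cc1`, a phenoxy group sits on C3, which also carries one hydrogen and is bonded to O7 and to C8. C5 and C8 each bear one hydrogen and nothing else. The six-membered phenyl ring is attached through its oxygen to C3 on both sides of the arrow and has no bond on the list of those that change. The reactant is a four-membered ring of one oxygen and three carbons, with one carbon-carbon double bond in it. C3 is the saturated ring carbon and a stereocentre, so the reactant is drawn as a single enantiomer. On the right of the arrow the ring is gone: the same atoms make up an open chain that runs from C3 through C8 and C5 to O7, and O7 is now the oxygen of an aldehyde. The product carries the aldehyde at one end of a carbon-carbon double bond and the phenoxy group at the other, and the two stand trans across that bond as drawn.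

Setting the two sides against each other gives the bookkeeping of the step. O7-C3 breaks. Every other connection of the ring stays in place, and what differs is the order of three bonds. O7-C5 rises to a double bond, C8-C3 rises to a double bond, and C5-C8 drops to a single bond. The carbon-carbon double bond thus moves from between C5 and C8 to between C8 and C3, and a further double bond appears at O7. C3 ends the step with three neighbours in place of four, namely its hydrogen, the phenoxy oxygen and C8, and the stereocentre is gone. All of these changes lie among O7, C3, C5 and C8, and the bonds of the phenoxy group stay as drawn.

Each number in a solvent rests on single points at the gas-phase geometries, in electronic energy at B3LYP-D3(BJ)/def2-SVP, and is set against the gas phase; the barrier is counted from the minimum at the reactant end of the path; up to 0.5 kcal/mol counts as about the same. For this ring opening the calculation gives a barrier of 10.7 kcal/mol in the gas phase. Acetonitrile lowers the barrier by 0.8 kcal/mol in the conductor-like model and lowers it by 0.2 kcal/mol in SMD: the second counts as about the same as in the gas phase. O7 stays bonded to C5 on both sides of the arrow, by a single bond in the ring and by a double bond in the aldehyde. Toluene lowers the barrier by 0.4 kcal/mol in the conductor-like model and lowers it by 0.1 kcal/mol in SMD: both count as about the same as in the gas phase. C3 is the atom that carries the phenoxy group on both sides of the arrow. Acetonitrile and toluene leave the barrier about where the other does, 0.4 kcal/mol apart, both in the conductor-like model. Charges are IAO charges. The labelled atoms are O7, C3, C5 and C8 of the ring as drawn in the reactant, and the bonds that change at them are O7-C3, O7-C5, C8-C3 and C5-C8. Signs aside, the labelled atoms bear 0.18 e more charge at the transition state than at the reactant end of the path. Of every 100 steps computed alike whose labelled atoms bear over 0.10 e more charge, signs aside, at the transition state, acetonitrile in the conductor-like model lowers the barrier in 64, leaves it about the same in 21 and raises it in 15: this step is one of the 64 with the lower barrier; in SMD acetonitrile leaves this step's barrier about the same.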